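`FC(F)[C:3]#[N+:8][S-:1].CO[C@@H](C)[CH:9]=[O:2]`

The bonds to make join C3, C9, S1 and O2 in `FC(F)[C:3]#[N+:8][S-:1].CO[C@@H](C)[CH:9]=[O:2]>>CO[C@@H](C)[C@H:9]1[C:3](C(F)F)=[N:8][S:1][O:2]1`. As drawn, from left to right, this step is a 1,3-dipolar cycloaddition of a nitrile sulfide to a carbonyl group. This way round is one of two ways in which these two partners could add; calculation alone does not settle which way such partners take in an experiment. One molecule is the nitrile sulfide: C3 carries a difluoromethyl group and is triple-bonded to N8, which bears the formal positive charge, and N8 is joined to S1, which bears the formal negative charge. The other molecule is an aldehyde: C9 is the carbonyl carbon, double-bonded to O2, and it carries one hydrogen and a neighbouring stereocentre with a methoxy group and a methyl group on it. Two bonds form: C3-C9 joins the nitrile carbon to the carbonyl carbon, and S1-O2 joins the sulfur to the carbonyl oxygen. C9-O2 drops to a single bond. C3-N8 is drawn as a double bond in the product, which has no formal charges. That product is a five-membered ring of C9, C3, N8, S1 and O2, and C9 is drawn there as a stereocentre. The structures are the gas-phase ones throughout, and a solvent model is laid on them in single-point calculations; barriers are told in electronic energy, at B3LYP-D3(BJ)/def2-SVP; the zero of every barrier is the separated molecules. For this step the calculation gives a barrier of 5.9 kcal/mol in the gas phase and of 9.2 kcal/mol in a conductor-like polarizable continuum model of acetonitrile, a shift of +3.3 kcal/mol with the change of medium. With 49 steps of this class counted, the same change of medium shifts the barrier by +3.8 kcal/mol in the median, and by +2.1 kcal/mol to +5.4 kcal/mol in eight of ten; this step does not belong to those counted and lies within that span; this step carries the note above, and most steps with such a note were left out of such counts. As for a further step of this class, the estimate of the barrier in the conductor-like model of acetonitrile is the value in the gas phase plus 3.8 kcal/mol, plus or minus 1.7 kcal/mol, the span's greatest distance from the median; no error of a continuum model is in that margin, only the spread of the shift. With this step's own numbers the rule reads 5.9 kcal/mol plus 3.8 kcal/mol, or 9.7 kcal/mol, beside 9.2 kcal/mol computed in the conductor-like model of acetonitrile; the two lie 0.5 kcal/mol apart, inside the margin; with nothing added the gap would be 3.3 kcal/mol.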